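Which bonds, named by their atom labels, have to be made and broken in `[CH:1]#[N+:5][CH2-:4].FC(F)C[C:6]#[CH:2]>>FC(F)C[C:6]1=[CH:2][CH:1]=[N:5][CH2:4]1`?

The step drawn here, read from left to right, is a 1,3-dipolar cycloaddition of a nitrile ylide to an alkyne.

What are the two molecules? The nitrile ylide has one hydrogen on C1, a formal positive charge on N5 and a formal negative charge on C4, which also bears two hydrogens. The alkyne is terminal: C2 bears a hydrogen, and C6 bears the difluoroethyl group.

Which atoms join? C1-C2 forms between the ylide's hydrogen-bearing carbon and the terminal alkyne carbon. C4-C6 forms between the methylene end and the substituted alkyne carbon. No bond is drawn as broken. C2-C6 drops to a double bond, and the ylide's carbon-nitrogen triple bond is drawn double in the product.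

What is new in the product? It holds a five-membered ring with no formal charge. C1 and C2 each bear one hydrogen, C4 two, and C6 the difluoroethyl group.

In this class two molecules meet at the saddle point; level, geometries and harmonic frequencies: B3LYP-D3(BJ)/def2-SVP, gas phase; both barriers count from the separated molecules. No vibration is ever at rest; what all of them keep at absolute zero is the zero-point energy, and its change enters the barrier. The electronic barrier of this step, 6.6 kcal/mol, becomes 7.7 kcal/mol with zero-point energy: the correction amounts to +1.1 kcal/mol. Over 167 counted steps of the class: a median correction of +0.9 kcal/mol, +0.5 kcal/mol to +1.2 kcal/mol for four in five; this step's correction lies inside that range. With only the electronic barrier of a further step in hand: add 0.9 kcal/mol, keep 0.4 kcal/mol as margin; at least four of five counted steps lay inside. Here: 6.6 kcal/mol plus 0.9 kcal/mol makes 7.5 kcal/mol, against 7.7 kcal/mol computed: 0.2 kcal/mol apart, inside the margin.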